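`C[CH:4]1[C:5](=O)[N:1]1[C:9](N)=O`

Reading the drawing from the nitrogen outward, N1 carries a carbamoyl group through C9, a carbonyl carbon that also holds an amino group, while C4 next to it carries a methyl group and one hydrogen and C5 is a ring carbonyl carbon: `C[CH:4]1[C:5](=O)[N:1]1[C:9](N)=O>>C[CH:4]([C:9](N)=O)[N:1]=[C:5]=O`. In this step a carbon-carbon bond forms, a carbon-carbon bond breaks, a carbon-nitrogen bond breaks and a carbon-nitrogen single bond becomes a double bond; the steps of its class, steps that start from one molecule, taken from two public data sets and computed anew, all share this pattern of bonds between the same elements. In the steps of one class the same bonds change and the same ones share an atom; the members have at most 10 non-hydrogen atoms. The reactant is an aziridinone, a lactam whose ring holds three atoms, C4, C5 and N1. The carbamoyl group shifts from nitrogen to carbon: N1-C9 breaks, and C9 forms a new bond to C4, the bond C4-C9. In the same step C4-C5 breaks, which opens the ring, and N1-C5 rises to a double bond. The product is an open chain with no ring left, an isocyanate that also holds a primary amide: C4 now bears the carbamoyl group beside its methyl group and hydrogen, and N1 and C5 make up the isocyanate group. The geometries come from B3LYP-D3(BJ)/def2-SVP; the barriers, electronic energies in the gas phase, count from the minimum at the reactant end of the path. At B3LYP/def2-SVP this step's barrier is 63.4 kcal/mol, at B3LYP-D3(BJ)/def2-SVP 63.0 kcal/mol: a move by -0.4 kcal/mol. That move has a median of -0.6 kcal/mol in its class (162 steps computed alike) and runs from -1.7 kcal/mol to +0.2 kcal/mol in eight of ten: this step lies inside that span. The class moves by -0.6 kcal/mol in the median, by less than its allowance; on a single step the median may help or not; what carries over to a next step computed alike is the barrier at B3LYP/def2-SVP plus the class's median, with an allowance of 1.1 kcal/mol, as an estimate of the barrier at B3LYP-D3(BJ)/def2-SVP: in the class itself that held for eight of ten or more of the steps. With nothing added this step's barriers at B3LYP/def2-SVP and at B3LYP-D3(BJ)/def2-SVP lie 0.4 kcal/mol apart; adding the median gives 62.8 kcal/mol and leaves 0.2 kcal/mol: within the allowance. The 162 steps counted include this step.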